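In `C[C:7](C)([S@@+:4](c1ccc(C#N)cc1)[CH2-:3])[CH3:8]>>N#Cc1ccc([S:4][CH3:3])cc1.C[C:7](C)=[CH2:8]`, the sulfur S4 on the left carries three groups: the methylene carbon C3, a benzene ring with a cyano group para to S4, and C7. C7 bears two methyl groups and C8, itself a methyl carbon. H8 is one of the three hydrogens on C8, and C3 carries two hydrogens.

As drawn, from left to right, this step is an alpha',beta elimination of a free sulfonium ylide over five centres, the ylide carbon taking the beta hydrogen, giving an alkene and a sulfide.

What is each molecule? The left side is one molecule, the ylide `[CH2-:3][S@+:4](c1ccc(C#N)cc1)[C:7](C)(C)[CH3:8]`, with a formal positive charge on S4 and a formal negative charge on C3. S4 is drawn there with a defined configuration.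

The right side is two molecules. One is the sulfide `[CH3:3][S:4]c1ccc(C#N)cc1`, in which S4 is neutral and joined to the ring and to C3, now a methyl carbon holding the former H8. The other is the alkene `[CH2:8]=[C:7](C)C`, in which C8 is a methylene end on C7. Neither molecule on this side carries a formal charge.

Which bonds are new, and which are gone? H8-C3 is the new bond on the product side. H8-C8 is lost, and C7-S4 breaks as well. C8-C7 rises to a double bond.

The comparison is of electronic energies in the gas phase; each reaction energy is taken between the separate, relaxed molecules of the two sides; both levels are run on one set of geometries, from B3LYP-D3(BJ)/def2-SVP. The reaction energy of this step is -34.2 kcal/mol at B3LYP-D3(BJ)/def2-SVP, -32.8 kcal/mol at B3LYP-D3(BJ)/def2-TZVP, a shift of +1.4 kcal/mol. Over 62 counted steps of this class, the same change of level shifts the reaction energy by +1.6 kcal/mol in the median, by +0.6 kcal/mol to +2.6 kcal/mol in eight of ten; this step, one of those counted, lies inside that span. On a further step of the class, add 1.6 kcal/mol to its reaction energy at B3LYP-D3(BJ)/def2-SVP to estimate the one at B3LYP-D3(BJ)/def2-TZVP, with a margin of 1.0 kcal/mol (how far that span reaches from its median); that margin is on the change of level alone; 1.0 kcal/mol of margin on a median of 1.6 kcal/mol is more than half: what carries to a further step is the direction of the shift more than its size. For this step the rule yields -34.2 kcal/mol plus 1.6 kcal/mol, that is -32.6 kcal/mol; the value computed at B3LYP-D3(BJ)/def2-TZVP is -32.8 kcal/mol, 0.2 kcal/mol away, inside the margin; without the median shift the two values lie 1.4 kcal/mol apart.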